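`C/[CH:9]=[CH:5]/[CH:4]=[CH:2]/COC/[CH:1]=[CH:7]/C(F)(F)F`

Trust nothing yet; look at the drawing. C9 carries a methyl group and C7 a trifluoromethyl group. C2 and C1 each carry a methylene group, and those two methylene groups are joined through a single oxygen. C5 and C4 carry only hydrogen. Here is the step as drawn: `C/[CH:9]=[CH:5]/[CH:4]=[CH:2]/COC/[CH:1]=[CH:7]/C(F)(F)F>>C[C@@H:9]1[CH:5]=[CH:4][C@@H:2]2COC[C@@H:1]2[C@H:7]1C(F)(F)F`. As drawn, from left to right, this step is an intramolecular Diels-Alder reaction. Two bonds form, C9-C7 and C2-C1. C5-C4 rises to a double bond, while C9-C5, C4-C2 and C7-C1 each drop to a single bond. The oxygen ends up in a five-membered ring, fused to a six-membered carbocycle.

What could anyone claim from the structures alone? The forecaster judged the dienophile mildly activated by the trifluoromethyl group. It judged the substituents on the diene to be weak donors. It reasoned that the short tether would bend the developing ring. From these points the forecaster inferred a figure for the barrier. The forecaster reasoned that the trifluoromethyl group on C7 would make C1 the more electrophilic end. It argued that the tether between C2 and C1 should favour the same bond, so C2-C1 should change before C9-C7. It reasoned that no stabilised intermediate could exist, so the bonds should change in one stage. A central transition state was expected, since the step should be neither strongly exothermic nor endothermic.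

Now to the calculation. Unless something else is named, an energy here is an electronic energy at B3LYP-D3(BJ)/def2-SVP in the gas phase, and a barrier is counted from the minimum at the reactant end of the path. Bond orders are Wiberg bond orders in the IAO basis and charges are IAO charges.

How long are C9-C7 and C2-C1 near the start of the stretch in which the bonds change? 1% into the stretch of the path in which the bonds change, the electronic energy at B3LYP-D3(BJ)/def2-SVP in the gas phase stands at 9.8 kcal/mol above the minimum at the reactant end of the path; C9-C7 is 2.82 Å long (bond order 0.05), C2-C1 is 2.62 Å long (0.06).

How high is the pass between the two ends of the path? The calculation gives a barrier in electronic energy above the minimum at the reactant end of the path at B3LYP-D3(BJ)/def2-SVP in the gas phase that comes to 19.4 kcal/mol. Beside it stands a barrier in electronic energy above the minimum at the reactant end of the path at ωB97M-V/def2-TZVP//B3LYP-D3(BJ)/def2-SVP in the gas phase that comes to 23.9 kcal/mol. On the height of this pass, the blind forecast of 25.0 kcal/mol for the barrier in electronic energy above the minimum at the reactant end of the path at B3LYP-D3(BJ)/def2-SVP in the gas phase lies 5.6 kcal/mol over the calculated value.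

Where on the stretch does the pass sit? The transition state comes at 46% of the stretch of the path in which the bonds change. The blind forecast that the transition state would be central does not hold: judged by how far the bond changes have come, the transition state is early.

Do C9-C7 and C2-C1 change together or one after the other? C9-C7 is half changed at 56% of the stretch of the path in which the bonds change, and C2-C1 is half changed at 52% of that stretch. Turning to the sequence, the blind forecast that C2-C1 would change before C9-C7 along the path stays open: the calculation does not settle it. The forecast that the path would run in one stage holds: along the path the bonds change in one stage.

And how long are C9-C7 and C2-C1 near the close of that stretch? 97% into the stretch of the path in which the bonds change, the electronic energy at B3LYP-D3(BJ)/def2-SVP in the gas phase stands at 16.9 kcal/mol below the minimum at the reactant end of the path; C9-C7 is 1.76 Å long (bond order 0.89), C2-C1 is 1.61 Å long (0.94). At 97% of that stretch the path is not yet at its end: the energy there lies 19.6 kcal/mol above the minimum at the product end of the path. The whole step has a reaction energy of -36.5 kcal/mol in electronic energy between the minima at the two ends of the path at B3LYP-D3(BJ)/def2-SVP in the gas phase. At this level the step is more exothermic than the forecaster expected.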